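`C/[N:4]=[C:7](CC#N)/[CH:3]=[CH:9]\[O:1][SiH:8](C)C>>C[N:4](/[C:7](CC#N)=[CH:3]\[CH:9]=[O:1])[SiH:8](C)C`

`C/[N:4]=[C:7](C(F)(F)F)/[CH:3]=[CH:9]\[O:1][SiH:8](C)C>>C[N:4](/[C:7](C(F)(F)F)=[CH:3]\[CH:9]=[O:1])[SiH:8](C)C`

Each of the two reactions drawn here, read from left to right, is a 1,5-shift of a silyl group from oxygen to nitrogen.

In both members the reactant holds one open chain of five atoms: O1, C9, C3, C7 and N4. A dimethylsilyl group, its silicon Si8 bearing two methyl groups and a hydrogen, is attached to O1; a methyl group is attached to N4; C3 and C9 each carry a hydrogen. C3-C9 and N4-C7 are drawn as double bonds. The chain is a silyl enol ether joined to an imine. In both reactions the N4-Si8 bond forms and the O1-Si8 bond breaks. C3-C9 drops to a single bond, N4-C7 drops to a single bond, C7-C3 rises to a double bond and C9-O1 rises to a double bond. The one group that is changed stands on C7: the cyanomethyl member has a methylene carbon there that bears a cyano group, the trifluoromethyl member a carbon that bears three fluorine atoms. C7 neither gains nor loses a bond to any atom; it is bonded directly to N4, the atom that receives the silicon, and lies three bonds from O1, the atom that gives it up. Each product is an aldehyde, with C9 as its carbonyl carbon, and an enamine whose nitrogen N4 carries the dimethylsilyl group, the methyl group and C7.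

The barriers are given in electronic energy, in the gas phase; a barrier means, for both members, the height above the reactant at its lowest located minimum; one set of geometries, from B3LYP-D3(BJ)/def2-SVP, serves both levels; at 1.0 kcal/mol or less a gap counts as too close to call. At M06-2X/def2-TZVP, the cyanomethyl member has a barrier of 8.4 kcal/mol and the trifluoromethyl member one of 6.2 kcal/mol: the trifluoromethyl member has the lower barrier, by 2.2 kcal/mol. For the cyanomethyl member the barrier at ωB97M-V/def2-TZVP is 6.9 kcal/mol, for the trifluoromethyl member it is 5.4 kcal/mol; between the two lies a gap of 1.5 kcal/mol, the trifluoromethyl member being the lower. From M06-2X/def2-TZVP to ωB97M-V/def2-TZVP the cyanomethyl member's barrier moves by -1.5 kcal/mol and the trifluoromethyl member's by -0.8 kcal/mol; the gap between the two, counted as the trifluoromethyl member's barrier less the cyanomethyl member's, changes from -2.2 kcal/mol to -1.5 kcal/mol, by 0.7 kcal/mol. Over 72 counted pairs, made of 62 reactions of this class, the median size of a barrier's move is 1.3 kcal/mol, that of a gap's move 0.4 kcal/mol; 0.7 kcal/mol or less is the move of eight gaps in ten; where the gap is called at M06-2X/def2-TZVP, in 51 pairs, the order holds at ωB97M-V/def2-TZVP in 50, turns in none and is too close to call in 1; this pair is one of those counted. With a further pair of the class in view, carry the gap over from M06-2X/def2-TZVP to ωB97M-V/def2-TZVP unchanged and allow 0.7 kcal/mol, which covers eight cases of ten; a single barrier is another matter: its median move, 1.3 kcal/mol, is at least twice the gap's, 0.4 kcal/mol; none of these numbers says how accurate either level is. This pair's gap moves by 0.7 kcal/mol, within the allowance of 0.7 kcal/mol; the trifluoromethyl member has the lower barrier at M06-2X/def2-TZVP and at ωB97M-V/def2-TZVP alike: the order holds.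

How often such an estimate holds was counted on some computed cases of the class; for further cases it may hold less often.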